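Let us put the reactant on the board, `N#[C:1][O:2][C:8](O)=[CH2:7]`, and read what sits where. C8 is the hub: it carries a hydroxyl group, it is doubly bonded to the methylene carbon C7, and it is singly bonded to O2. O2 in turn carries C1, the carbon of a cyano group. Beside it we draw the product, `N#[C:1][CH2:7][C:8](O)=[O:2]`. There the cyano carbon C1 is attached to C7, and O2 is the carbonyl oxygen of a carboxylic acid group.

Setting the two drawings side by side, we list four changes. C7-C1 forms. O2-C1 breaks. C8-O2 rises to a double bond, and C8-C7 drops to a single bond. The reacting atoms C1, O2, C8 and C7 make a ring of four at the saddle point.

What would one say from the drawings alone? A forecaster who had only the structures expected a four-membered arrangement to be costly. The forecaster reasoned that the cyano group would leave easily (probably a mistake, since the O2-C1 bond of this cyanate is strong and does not readily ionise) and that the shift should take on ionic character. It reasoned that this charge separation should bring the cost down, but that the barrier should stay high with no solvent around the charges. On the geometry, the forecaster argued that the breaking bond should be the further advanced of the two, because the leaving group was thought, on that same doubtful premise, to be good and the methylene carbon was mistakenly thought to be unactivated (it is in fact the nucleophilic carbon of an enol). So O2-C1 was expected to be stretched well beyond its reactant length, while C7-C1 was expected to remain long.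

Now the saddle point itself. The calculation gives C7-C1 at 1.92 Å and O2-C1 at 1.50 Å at the transition state. On the forming bond: the forecast of 2.10 Å for C7-C1 was 0.18 Å too long. On the breaking bond: the forecast of 1.90 Å for O2-C1 was 0.40 Å too long.

Lengths of two different kinds of bond are awkward to set against each other, and bond orders serve us here; by bond order is meant the Wiberg bond order in the IAO basis, by charge the IAO charge, at B3LYP-D3(BJ)/def2-SVP on the data set's geometries. The calculation gives a bond order of 0.48 for C7-C1 at the transition state and a bond order of 0.75 for O2-C1. On how far each has come: C7-C1 stands at 46% of its change in bond order, and O2-C1 stands at 34% of its change in bond order. On these two bonds: the blind forecast that O2-C1 would be further along than C7-C1 at the transition state has the numbers leaning against it: they put C7-C1 ahead, though not by enough on every measure for a firm call. The other two sides of the ring show a bond order of 1.23 for C8-O2 at the transition state and a bond order of 1.26 for C8-C7. How much ionic character is there? The calculation puts 0.21 e on C1, -0.31 e on O2 and -0.45 e on C7. As to where the saddle point lies between the two drawings: the two forming and breaking bonds have made 40% of their change in bond order on average, and this is a central transition state.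

Only now do we ask how high it is. For the energies, the level is B3LYP-D3/TZVP in the gas phase and the energies are given in electronic energy, unless something else is named; a barrier is counted from the reactant as the data set optimised it on its own. The energies are the RGD1 data set's own, at B3LYP-D3/TZVP; the set assigned the saddle point to this reaction with a trained classifier and reports no path followed from it at a DFT level; bond orders and charges are ours, at B3LYP-D3(BJ)/def2-SVP on the data set's geometries. The calculation gives a 48.0 kcal/mol barrier in electronic energy at B3LYP-D3/TZVP in the gas phase (above the reactant as the data set optimised it on its own). On the barrier: the blind forecast of 38.0 kcal/mol for the barrier in electronic energy at B3LYP-D3/TZVP in the gas phase (above the reactant as the data set optimised it on its own) was 10.0 kcal/mol too low. How do the two sides compare? The calculation gives a reaction energy in electronic energy at B3LYP-D3/TZVP in the gas phase (between the molecules of the two sides, each as the data set optimised it on its own) that comes to -45.6 kcal/mol. For the way back, the calculation gives a 93.6 kcal/mol reverse barrier in electronic energy at B3LYP-D3/TZVP in the gas phase (above the product as the data set optimised it on its own).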